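Which number is "the barrier" of this step, when one saddle point can be quoted as several?

Let us begin with the drawing: `FC(F)(F)C[C:4]#[CH:2].C[BH:7]C>>C[B:7](C)/[CH:2]=[CH:4]/CC(F)(F)F`. C2 is the terminal carbon of the alkyne and carries one hydrogen. C4 carries a methylene group, and that methylene bears the trifluoromethyl group. B7 carries two methyl groups and H7. Reading across the arrow, C2-B7 forms, C4-H7 forms and B7-H7 breaks, while C2-C4 is drawn triple on the left and double on the right. As drawn, from left to right, this step is a hydroboration of an alkyne by a free monomeric borane, boron and hydrogen adding to one side over four centres.

Your question now has three parts. How high is the saddle point? Which kind of energy does a figure belong to? And from where is it counted? We need a convention for all three. The level is ωB97M-V/def2-TZVP//B3LYP-D3(BJ)/def2-SVP in the gas phase and the energies are given in electronic energy, unless something else is named; a barrier is counted from the separated molecules. On that footing, the step has a barrier in electronic energy above the separated molecules at ωB97M-V/def2-TZVP//B3LYP-D3(BJ)/def2-SVP in the gas phase that comes to 3.4 kcal/mol.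

Now walk from one kind of energy to the next. The vibrations enter with the zero-point term, and the saddle point then has a barrier in electronic energy with zero-point energy above the separated molecules at ωB97M-V/def2-TZVP//B3LYP-D3(BJ)/def2-SVP in the gas phase that comes to 5.3 kcal/mol. Next comes a barrier in enthalpy above the separated molecules at ωB97M-V/def2-TZVP//B3LYP-D3(BJ)/def2-SVP in the gas phase that comes to 4.5 kcal/mol. The walk continues to a barrier in free energy (harmonic, 1 atm) above the separated molecules at ωB97M-V/def2-TZVP//B3LYP-D3(BJ)/def2-SVP in the gas phase that comes to 17.3 kcal/mol.

The soft vibrations can be handled another way. In the treatment of low modes after Grimme, each vibration's entropy lies between that of a harmonic oscillator and that of a free rotor, the softer the vibration the closer to the rotor, while zero-point energy and enthalpy stay harmonic. With that treatment, the calculation arrives at a barrier in free energy (low modes after Grimme, 1 atm) above the separated molecules at ωB97M-V/def2-TZVP//B3LYP-D3(BJ)/def2-SVP in the gas phase that comes to 17.9 kcal/mol.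

The standard state remains to be changed. The harmonic treatment then gives a barrier in free energy (harmonic, 1 M) above the separated molecules at ωB97M-V/def2-TZVP//B3LYP-D3(BJ)/def2-SVP in the gas phase that comes to 15.4 kcal/mol. The treatment after Grimme gives a barrier in free energy (low modes after Grimme, 1 M) above the separated molecules at ωB97M-V/def2-TZVP//B3LYP-D3(BJ)/def2-SVP in the gas phase that comes to 16.0 kcal/mol.

So far, every count has begun at the separated molecules. Where else can it begin? The two partners also form a complex, and that minimum is a starting point of its own. From there, the saddle point has a barrier in electronic energy above the complex of the two partners at ωB97M-V/def2-TZVP//B3LYP-D3(BJ)/def2-SVP in the gas phase that comes to 7.2 kcal/mol. Counted from the complex of the two partners the barrier in electronic energy at B3LYP-D3(BJ)/def2-SVP in the gas phase is 4.5 kcal/mol higher than counted from the separated molecules. Keep basis-set superposition in mind: with a double-zeta basis, partners that sit close use each other's basis functions, so the complex and the saddle point both come out a few kcal/mol too low relative to the separated molecules. The same starting point carries a barrier in free energy (harmonic, 1 M) above the complex of the two partners at ωB97M-V/def2-TZVP//B3LYP-D3(BJ)/def2-SVP in the gas phase that comes to 11.2 kcal/mol.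

And where does the step lead? It ends at `CB(C)/C=C/CC(F)(F)F`. The path has a -48.6 kcal/mol reaction energy in electronic energy between the minima at the two ends of the path at ωB97M-V/def2-TZVP//B3LYP-D3(BJ)/def2-SVP in the gas phase. The calculation also finds a -51.4 kcal/mol reaction energy in electronic energy between the minima at the two ends of the path at B3LYP-D3(BJ)/def2-SVP in the gas phase.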